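Six atoms make up the ring in which the bonds change, and the drawing shows them: `CC(=O)N[c:7]1o[cH:2][cH:1][cH:4]1.C/[CH:3]=[CH:8]\C=O>>CC(=O)N[C@:7]12O[C@H:2]([CH:1]=[CH:4]1)[C@H:3](C)[C@@H:8]2C=O`. As drawn, from left to right, this step is a Diels-Alder reaction. C7 and C2 are the two ring carbons bonded to the oxygen of `CC(=O)N[c:7]1[cH:4][cH:1][cH:2]o1`, and C7 also bears the amide nitrogen. In `C/[CH:3]=[CH:8]\C=O`, C8 bears the formyl group and C3 the methyl group. Two bonds form, C7-C8 and C2-C3. In the old ring, C7-C4 and C1-C2 drop to single bonds and C4-C1 rises to a double bond, while C8-C3 drops to a single bond. The oxygen stays on C7 and C2, so it bridges the new six-membered ring. The transition state is endo, with the formyl group as the reference group, and s-cis.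

How high is the climb to this saddle point? Which number is meant when a chemist says "the barrier", and how far does it move with the kind of energy and with the level of theory?

The setting, unless another is named: electronic energy, ωB97M-V/def2-TZVP//B3LYP-D3(BJ)/def2-SVP, the gas phase, with a barrier measured from the separated molecules. Here the calculation finds a 17.2 kcal/mol barrier above the separated molecules, in electronic energy at ωB97M-V/def2-TZVP//B3LYP-D3(BJ)/def2-SVP in the gas phase. Zero-point energy comes in next, with a 19.0 kcal/mol barrier above the separated molecules, in electronic energy with zero-point energy at ωB97M-V/def2-TZVP//B3LYP-D3(BJ)/def2-SVP in the gas phase. Enthalpy brings an 18.0 kcal/mol barrier above the separated molecules, in enthalpy at ωB97M-V/def2-TZVP//B3LYP-D3(BJ)/def2-SVP in the gas phase. The step to free energy gives a 33.5 kcal/mol barrier above the separated molecules, in free energy (harmonic, 1 atm) at ωB97M-V/def2-TZVP//B3LYP-D3(BJ)/def2-SVP in the gas phase.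

The treatment of low modes after Grimme gives each vibration an entropy between that of a harmonic oscillator and that of a free rotor, the softer the vibration the closer to the rotor, while zero-point energy and enthalpy stay harmonic. With that treatment the saddle point stands at a 33.7 kcal/mol barrier above the separated molecules, in free energy (low modes after Grimme, 1 atm) at ωB97M-V/def2-TZVP//B3LYP-D3(BJ)/def2-SVP in the gas phase. Changing the standard state brings a 31.6 kcal/mol barrier above the separated molecules, in free energy (harmonic, 1 M) at ωB97M-V/def2-TZVP//B3LYP-D3(BJ)/def2-SVP in the gas phase. The low-mode treatment in that same standard state brings a 31.8 kcal/mol barrier above the separated molecules, in free energy (low modes after Grimme, 1 M) at ωB97M-V/def2-TZVP//B3LYP-D3(BJ)/def2-SVP in the gas phase.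

Now the level of theory, on unchanged structures: on the geometries optimised at B3LYP-D3(BJ)/def2-SVP, the saddle point's and those of the minima on both sides, the barrier in electronic energy above the separated molecules in the gas phase comes to 12.5 kcal/mol at B3LYP-D3(BJ)/def2-SVP, 10.1 kcal/mol at PBE0-D3(BJ)/def2-SVP, 17.6 kcal/mol at ωB97X-D/def2-TZVP and 17.2 kcal/mol at ωB97M-V/def2-TZVP. Taken against the level of the geometries, from B3LYP-D3(BJ)/def2-SVP to PBE0-D3(BJ)/def2-SVP//B3LYP-D3(BJ)/def2-SVP the barrier, counted from the separated molecules, falls by 2.4 kcal/mol; both barriers are in electronic energy in the gas phase. From that same starting point, the other comparison runs like this: from B3LYP-D3(BJ)/def2-SVP to ωB97X-D/def2-TZVP//B3LYP-D3(BJ)/def2-SVP the barrier, counted from the separated molecules, rises by 5.1 kcal/mol; both barriers are in electronic energy in the gas phase.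

The path ends with a -3.8 kcal/mol reaction energy between the minima at the two ends of the path, in electronic energy at ωB97M-V/def2-TZVP//B3LYP-D3(BJ)/def2-SVP in the gas phase. The geometry level has a 5.2 kcal/mol reaction energy between the minima at the two ends of the path, in electronic energy at B3LYP-D3(BJ)/def2-SVP in the gas phase.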